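What can be read off the drawing? In the diene `FC(F)(F)[C:8]([CH:1]=[CH2:9])=[CH2:3]` the trifluoromethyl group sits on the inner carbon C8, next to the methylene end C3. The other inner carbon, C1, carries a hydrogen and is joined to the methylene end C9. In the dienophile `CN(C)C(=O)[CH:7]=[CH2:6]` the dimethylamide group sits on C7, and C6 is a bare methylene end.

Which bonds must form? Each diene end takes one dienophile carbon, and there are two ways to pair them. On the para paths C9-C7 and C3-C6 form, giving `CN(C)C(=O)[C@H:7]1[CH2:9][CH:1]=[C:8](C(F)(F)F)[CH2:3][CH2:6]1`. On the meta paths C9-C6 and C3-C7 form, giving `CN(C)C(=O)[C@H:7]1[CH2:6][CH2:9][CH:1]=[C:8](C(F)(F)F)[CH2:3]1` on the endo meta path and `CN(C)C(=O)[C@@H:7]1[CH2:6][CH2:9][CH:1]=[C:8](C(F)(F)F)[CH2:3]1` on the exo meta path. These two products are mirror images, and each meta path gives both. Each pairing goes by two names, endo and exo, with the same bonds. In all four paths the reacting atoms form a ring of six atoms, C1-C8 rises to a double bond, and C9-C1, C8-C3 and C7-C6 drop to single bonds.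

What should one expect from these structures alone? The forecaster reasoned that C3, beside the carbon with the trifluoromethyl group, would be the less accessible end. It reasoned that C9 would be the freer end, better suited to bond to C7. The forecaster mistakenly thought that the meta pairing would put the dimethylamide group next to that substituted carbon in the forming ring, where in fact C3 lies between C7 and C8, and so expected that pairing to raise the barrier noticeably. The forecaster thought that the endo paths would gain a stabilising contact from the amide carbonyl, and that the exo paths would lose it. The forecaster expected that the barriers would rise from endo para through exo para and endo meta to exo meta.

What follows is electronic energy at ωB97M-V/def2-TZVP on geometries from B3LYP-D3(BJ)/def2-SVP in the gas phase wherever nothing else is named, with each barrier counted from the separated molecules. On the sequence of the four barriers, the blind forecast that the barriers would rise in the order the endo para path, the exo para path, the endo meta path and the exo meta path does not hold: in rising order of the barrier in electronic energy above the separated molecules at ωB97M-V/def2-TZVP//B3LYP-D3(BJ)/def2-SVP in the gas phase: the exo meta path, 13.2 kcal/mol, and the exo para path, 13.6 kcal/mol, and the endo meta path, 13.7 kcal/mol, about the same; the endo para path, 14.8 kcal/mol. Across the four paths the calculation shows a range of 1.6 kcal/mol between the lowest and the highest value of the barrier in electronic energy above the separated molecules at ωB97M-V/def2-TZVP//B3LYP-D3(BJ)/def2-SVP in the gas phase in the series.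

What has to be known next is how the bonds stand at each transition state. Bond orders are Wiberg bond orders in the IAO basis, at B3LYP-D3(BJ)/def2-SVP. The transition state is early in all four paths.

Start with the exo para path, where C9-C7 has covered 27% of the way to its product bond order at the transition state of the exo para path and C3-C6 has covered 43% of the way to its product bond order. At the transition state of the exo para path, C3-C6 is further along than C9-C7, and the two forming bonds have made 35% of their change in bond order on average at the transition state of the exo para path. The same structure has a synchronicity of 0.77 at the transition state of the exo para path.

On the endo meta path the other pairing applies: C9-C6 has covered 40% of the way to its product bond order at the transition state of the endo meta path, and C3-C7 has covered 28% of the way to its product bond order. Here the two forming bonds have made 34% of their change in bond order on average. This structure has a synchronicity of 0.82 at the transition state of the endo meta path.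

Does the endo para path differ from its exo partner? There C9-C7 has covered 26% of the way to its product bond order at the transition state of the endo para path, and C3-C6 has covered 43% of the way to its product bond order. At the transition state of the endo para path, C3-C6 is further along than C9-C7, and the two forming bonds have made 34% of their change in bond order on average at the transition state of the endo para path. This structure has a synchronicity of 0.75 at the transition state of the endo para path.

That leaves the exo meta path: C9-C6 has covered 39% of the way to its product bond order at the transition state of the exo meta path, and C3-C7 has covered 29% of the way to its product bond order. Here the two forming bonds have made 34% of their change in bond order on average. This structure has a synchronicity of 0.85 at the transition state of the exo meta path.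

Can any two barriers be told apart? The barrier in electronic energy above the separated molecules at ωB97M-V/def2-TZVP//B3LYP-D3(BJ)/def2-SVP in the gas phase of the exo meta path and that of the exo para path lie 0.4 kcal/mol apart, which counts as about the same. For this pair, the exo meta path and the exo para path lie too close to name a winner. The endo meta path stands beside the exo meta path: the barrier in electronic energy above the separated molecules at ωB97M-V/def2-TZVP//B3LYP-D3(BJ)/def2-SVP in the gas phase of the endo meta path and that of the exo meta path lie 0.5 kcal/mol apart, which counts as about the same. The remaining comparison concerns the endo para path: the barrier in electronic energy above the separated molecules at ωB97M-V/def2-TZVP//B3LYP-D3(BJ)/def2-SVP in the gas phase of the endo para path lies 1.6 kcal/mol above that of the exo meta path.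

And the products? In rising order of the reaction energy in electronic energy between the separate, relaxed molecules of the two sides at ωB97M-V/def2-TZVP//B3LYP-D3(BJ)/def2-SVP in the gas phase: the endo para path, -51.5 kcal/mol, and the exo para path, -51.5 kcal/mol, and the endo meta path, -51.3 kcal/mol, and the exo meta path, -50.7 kcal/mol, about the same. The gap between the two meta products can only come from the conformers computed.

How much do the barriers depend on the method? The method that supplied the geometries also yields its own barriers. The exo para path has a barrier on the exo para path of 6.7 kcal/mol in electronic energy above the separated molecules at B3LYP-D3(BJ)/def2-SVP in the gas phase. The endo meta path has a barrier on the endo meta path of 6.3 kcal/mol in electronic energy above the separated molecules at B3LYP-D3(BJ)/def2-SVP in the gas phase. The endo para path has a barrier on the endo para path of 7.6 kcal/mol in electronic energy above the separated molecules at B3LYP-D3(BJ)/def2-SVP in the gas phase. The exo meta path has a barrier on the exo meta path of 6.8 kcal/mol in electronic energy above the separated molecules at B3LYP-D3(BJ)/def2-SVP in the gas phase.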